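`CC[C:6](C)=[N+:1]=[N-:2].O=[N+]([O-])[CH:9]=[CH2:8]`

Two bonds have to be made: C6-C8 forms and N2-C9 forms. No bond is broken outright. The partners are `CC[C:6](C)=[N+:1]=[N-:2]` and `O=[N+]([O-])[CH:9]=[CH2:8]`, and the whole change is written `CC[C:6](C)=[N+:1]=[N-:2].O=[N+]([O-])[CH:9]=[CH2:8]>>CC[C@:6]1(C)[N:1]=[N:2][C@H:9]([N+](=O)[O-])[CH2:8]1`.

What do the drawn structures say about these atoms? C6 carries an ethyl and a methyl group and is doubly bonded to N1, which bears the formal positive charge. N2 is the terminal nitrogen and bears the formal negative charge. In the other partner C8 is the methylene end of the alkene. C9 is the carbon that holds the nitro group.

What becomes of the bonds that are already there? C6-N1 drops to a single bond, and C8-C9 drops to a single bond. The atoms C6, N1, N2, C9 and C8 end up joined in a circle, so the product `CC[C@@]1(C)C[C@@H]([N+](=O)[O-])N=N1` holds a ring of five atoms. In that ring the carbon with the ethyl and methyl groups is bonded to the methylene carbon. The nitro-bearing carbon is bonded to nitrogen.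

Three things are open. Where on the path does the transition state lie? How high is it? Do the two new bonds grow side by side, or does one run in front of the other?

To follow the path, a word on conventions is needed. For the energies, what follows is electronic energy at B3LYP-D3(BJ)/def2-SVP in the gas phase wherever nothing else is named, with each barrier counted from the complex of the two partners. For the bonds, bond orders are Wiberg bond orders in the IAO basis.

Where do the two pairs of atoms stand at the reactant end of the path? There are two gaps to look at there, one between the two carbons and one between nitrogen and carbon. In the calculation, 2% into the stretch of the path in which the bonds change, the electronic energy at B3LYP-D3(BJ)/def2-SVP in the gas phase stands at 1.9 kcal/mol above the complex of the two partners; C6-C8 is 2.58 Å long (bond order 0.11), N2-C9 is 2.74 Å long (0.06).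

The next place to look is the top of the energy profile, again with an eye on the same two gaps and their bond orders. At the summit, 33% into that stretch the energy stands at 5.8 kcal/mol; C6-C8 is 2.16 Å long (bond order 0.38), N2-C9 is 2.47 Å long (0.19).

Where does that put the transition state within the whole change? Here judged by how far the bond changes have come, the transition state is early.

How high is the climb, then? The path's own summit amounts to a 5.8 kcal/mol barrier in electronic energy above the complex of the two partners at B3LYP-D3(BJ)/def2-SVP in the gas phase. A second energy evaluated on the same geometries yields a 7.0 kcal/mol barrier in electronic energy above the complex of the two partners at ωB97M-V/def2-TZVP//B3LYP-D3(BJ)/def2-SVP in the gas phase.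

There remains the question of sequence. Is the ring closed in separate episodes? According to the computed path, along the path the bonds change in one stage.

And within that, which of the two new bonds sets the pace? Each bond has a point at which its change reaches the middle. For the carbon-carbon bond, C6-C8 is half changed at 41% of the stretch of the path in which the bonds change. For the bond from nitrogen, N2-C9 is half changed at 64% of that stretch. As for the sequence, along the path N2-C9 lags behind C6-C8.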